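`COC[N:7]=[N+:8]=[N-:5].C[C:9]#[C:1]C(F)F`

Notes to self, groups first: a methoxymethyl group sits on N7 at one end of the azide, a methyl group sits on C9 of the alkyne, and a difluoromethyl group sits on C1, all as drawn in `COC[N:7]=[N+:8]=[N-:5].C[C:9]#[C:1]C(F)F>>COC[n:7]1[n:8][n:5][c:1](C(F)F)[c:9]1C`. N8 is the middle nitrogen of the azide chain, and N5 is its free terminal nitrogen. C9 and C1 are the two alkyne carbons. As drawn, from left to right, this step is a 1,3-dipolar cycloaddition of an azide to an alkyne. Two bonds form, N7-C9 and N5-C1. The product as drawn holds a five-membered ring made of N7, N8, N5, C1 and C9, with the difluoromethyl group on C1 and the methyl group on C9.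

From the structures one would expect both partners to have to bend toward the ring geometry before the new bonds gain strength. The forecaster reasoned that the difluoromethyl group would pull electron density away and make C1 the more electrophilic carbon, which is probably mistaken, as such a group usually makes the far carbon, C9, the more electrophilic one. On the forecaster's premise, C1 should pair well with the terminal nitrogen N5, so the barrier should sit below that of a plain dialkyl alkyne, though this argument probably mistakes N5 for the nucleophilic end, which in an azide is the substituted nitrogen, N7. The forecaster expected the methyl and methoxymethyl groups to perturb things only mildly. The reaction itself should run strongly downhill, with two pi bonds traded for two sigma bonds.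

Time for energies. The level is ωB97M-V/def2-TZVP//B3LYP-D3(BJ)/def2-SVP in the gas phase and the energies are given in electronic energy, unless something else is named; a barrier is counted from the complex of the two partners. For the saddle point, the calculation arrives at a barrier in electronic energy above the complex of the two partners at ωB97M-V/def2-TZVP//B3LYP-D3(BJ)/def2-SVP in the gas phase that comes to 23.2 kcal/mol. The blind forecast of 24.0 kcal/mol for the barrier in electronic energy above the complex of the two partners at ωB97M-V/def2-TZVP//B3LYP-D3(BJ)/def2-SVP in the gas phase lies 0.8 kcal/mol over the calculated value and counts as a hit.

Now the same saddle point in the other kinds of energy. With zero-point energy included, the step has a barrier in electronic energy with zero-point energy above the complex of the two partners at ωB97M-V/def2-TZVP//B3LYP-D3(BJ)/def2-SVP in the gas phase that comes to 23.4 kcal/mol. Enthalpy brings a barrier in enthalpy above the complex of the two partners at ωB97M-V/def2-TZVP//B3LYP-D3(BJ)/def2-SVP in the gas phase that comes to 22.3 kcal/mol. The harmonic free energy comes out as a barrier in free energy (harmonic, 1 atm) above the complex of the two partners at ωB97M-V/def2-TZVP//B3LYP-D3(BJ)/def2-SVP in the gas phase that comes to 26.3 kcal/mol. Treating the low modes after Grimme gives a barrier in free energy (low modes after Grimme, 1 atm) above the complex of the two partners at ωB97M-V/def2-TZVP//B3LYP-D3(BJ)/def2-SVP in the gas phase that comes to 25.1 kcal/mol.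

The standard state says which concentration of each species a free energy refers to: a fixed gas pressure, or a fixed molarity of dissolved species. On the molar footing, the harmonic treatment gives a barrier in free energy (harmonic, 1 M) above the complex of the two partners at ωB97M-V/def2-TZVP//B3LYP-D3(BJ)/def2-SVP in the gas phase that comes to 26.3 kcal/mol. The Grimme treatment on that footing gives a barrier in free energy (low modes after Grimme, 1 M) above the complex of the two partners at ωB97M-V/def2-TZVP//B3LYP-D3(BJ)/def2-SVP in the gas phase that comes to 25.1 kcal/mol.

Last, where the step leads. The path ends in a reaction energy of -70.4 kcal/mol in electronic energy between the minima at the two ends of the path at ωB97M-V/def2-TZVP//B3LYP-D3(BJ)/def2-SVP in the gas phase. The calculation also holds a reaction energy of -68.0 kcal/mol in electronic energy between the minima at the two ends of the path at B3LYP-D3(BJ)/def2-SVP in the gas phase. The blind forecast of -56.0 kcal/mol for the reaction energy in electronic energy between the minima at the two ends of the path at ωB97M-V/def2-TZVP//B3LYP-D3(BJ)/def2-SVP in the gas phase lies 14.4 kcal/mol over the calculated value.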